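On the left of `C[Si](C)(C)[N:9]=[N+:3]=[N-:1].COC(=O)[CH:4]=[CH2:7]>>COC(=O)[C@@H:4]1[N:9]([Si](C)(C)C)[N:3]=[N:1][CH2:7]1`, a trimethylsilyl group sits on N9 of the azide, and a methyl ester group sits on C4 of the alkene. The step drawn here, read from left to right, is a 1,3-dipolar cycloaddition of an azide to an alkene. The azide is an unbranched chain of three nitrogens, N9, N3 and N1, with silicon bound to N9, a formal plus charge on N3 and a formal minus charge on N1. The alkene is methyl acrylate: C4 also carries one hydrogen, and C7 is the methylene end. The new bond N9-C4 joins the silicon-bearing nitrogen to the ester-bearing carbon. The new bond N1-C7 joins the other end of the azide to the methylene carbon. N9-N3 drops to a single bond, and C4-C7 drops to a single bond. The product is a five-membered ring of C4, N9, N3, N1 and C7 with no formal charges, and a double bond joins N3 and N1. In that ring N9 has three neighbours: silicon, N3 and C4. C4 is drawn as a stereocentre, with hydrogen, the ester carbon, N9 and C7 around it. One level serves throughout, B3LYP-D3(BJ)/def2-SVP, and the energies are electronic; no structure was relaxed in a solvent model: each such model acts on the gas-phase geometries as they are; every barrier is taken from the separated molecules. The barrier of this step is 12.0 kcal/mol in the gas phase, 13.2 kcal/mol in a conductor-like polarizable continuum model of toluene; the shift with the change of medium is +1.2 kcal/mol. Looking at all 759 counted steps of this class, the barrier shifts by a median of +0.9 kcal/mol, in eight of ten steps by +0.4 kcal/mol to +1.6 kcal/mol; this step is one of the counted; it lies within that span. If a further step of this class is in question, to get the barrier in the conductor-like model of toluene, add 0.9 kcal/mol to the one in the gas phase, plus or minus 0.7 kcal/mol, the span's greatest distance from the median; the margin is on the shift alone, not on how true the continuum model is; at 0.7 kcal/mol the margin is over half of the median's 0.9 kcal/mol: the rule says which way the barrier shifts rather than how far. Carried out on this step, the rule gives 12.0 kcal/mol plus 0.9 kcal/mol, that is 12.9 kcal/mol; the calculation in the conductor-like model of toluene gives 13.2 kcal/mol, a distance of 0.3 kcal/mol, inside the margin; with nothing added the gap would be 1.2 kcal/mol. With the geometries unchanged, a better level, ωB97M-V/def2-TZVP, gives this step a gas-phase barrier of 19.1 kcal/mol.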